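A: Begin with what the forecaster could see. It had the reactant `[CH2:1]=[CH:3][O:4][CH2:9][C:7](=[CH2:8])C(F)(F)F`, the product `C=C(CCC=O)C(F)(F)F`, the list of bonds that change, and the level and medium of the calculation. It had no energy, no length and no bond order.

B: And what do the drawn structures say by themselves?

A: O4 links a vinyl group, C1 and C3, to the methylene carbon C9. C9 is bonded to C7, which bears the trifluoromethyl group and a double bond to C8. In the product C1-C8 is a new bond, and O4-C9 is lost. C3-O4 rises to a double bond and so does C9-C7. C1-C3 drops to a single bond, as does C7-C8. The labelled reaction is `FC(F)(F)[C:7]([CH2:9][O:4][CH:3]=[CH2:1])=[CH2:8]>>FC(F)(F)[C:7](=[CH2:9])[CH2:8][CH2:1][CH:3]=[O:4]`.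

B: So six atoms take part. How did the forecaster get from there to a barrier?

A: The forecaster mistakenly reasoned that C7 would take on allyl-like partial radical character as the carbon-oxygen bond loosens, though that character belongs to the ends of the allyl fragment, C8 and C9. On that mistaken premise, it thought that the trifluoromethyl group would stabilise that fragment a little. It also expected the group to pull density away from C9 and, probably wrongly, to make the bond to oxygen easier to stretch; such a pull usually makes it harder for the oxygen to leave. By the forecaster's reasoning, the barrier should therefore sit somewhat under the one it assumed for the unsubstituted ether.

B: And the geometry?

A: The forecaster pictured the breaking bond already stretched while the forming bond would still be long. It expected the trifluoromethyl group to shift the saddle point slightly toward bond breaking. The forecaster judged that both lengths would lie about midway between the two ends, and it guessed a central transition state.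

B: Then to the optimised saddle point. What shape has it?

A: The reacting atoms form a ring of six atoms, a chair, with a single imaginary frequency of 532i cm-1. For the new carbon-carbon contact the calculation finds a C1-C8 distance of 2.26 Å at the transition state. The forecast of 2.25 Å for C1-C8 is 0.01 Å shorter than the calculated value and counts as a hit.

B: And the bond to oxygen?

A: It starts from an O4-C9 distance of 1.41 Å at the reactant end of the path. The saddle point has an O4-C9 distance of 1.84 Å at the transition state. On this bond, the forecast of 1.95 Å for O4-C9 is 0.11 Å longer than the calculated value and counts as a hit.

B: Lengths are one scale. What do the bond orders say about progress?

A: A definition is needed: by bond order is meant the Wiberg bond order in the IAO basis, by charge the IAO charge, at B3LYP-D3(BJ)/def2-SVP. On that scale C1-C8 has covered 36% of the way to its product bond order at the transition state, and O4-C9 has covered 48% of the way to its product bond order. On average the two forming and breaking bonds stand at 42% of their change in bond order. As to where the saddle point lies, the blind forecast that the transition state would be central holds: this is a central transition state.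

B: Does the path show any pause?

A: Along the path the bonds change in one stage.

B: Now the energies. By which convention?

A: It is this: unless something else is named, an energy here is an enthalpy at M06-2X/def2-TZVP on geometries from B3LYP-D3(BJ)/def2-SVP in the gas phase, and a barrier is counted from the reactant at its lowest located minimum. The whole step comes with a -15.6 kcal/mol reaction energy in enthalpy between the separate, relaxed molecules of the two sides at M06-2X/def2-TZVP//B3LYP-D3(BJ)/def2-SVP in the gas phase. A polar continuum has its effect too: going from the gas phase to the SMD (solvation model based on density) continuum model of acetonitrile at B3LYP-D3(BJ)/def2-SVP, in electronic energy, lowers the barrier, counted from the reactant at its lowest located minimum, by 2.5 kcal/mol.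

B: How high is the climb itself?

A: The computed answer is a 30.8 kcal/mol barrier in enthalpy above the reactant at its lowest located minimum at M06-2X/def2-TZVP//B3LYP-D3(BJ)/def2-SVP in the gas phase. The blind forecast of 27.0 kcal/mol for the barrier in enthalpy above the reactant at its lowest located minimum at M06-2X/def2-TZVP//B3LYP-D3(BJ)/def2-SVP in the gas phase lies 3.8 kcal/mol under the calculated value.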